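We begin at the reactant end of the path, with both partners drawn on the board: `CC[N+:4](=[CH2:9])[O-:2].C[C:1]#[C:8]C1CCC1>>CC[N:4]1[CH2:9][C:8](C2CCC2)=[C:1](C)[O:2]1`. Take the left partner first, `CC[N+:4](=[CH2:9])[O-:2]`. N4 carries the ethyl group and a formal positive charge; it holds the methylene carbon C9 by a double bond and O2 by a single bond, and O2 carries a formal negative charge. The right partner, `C[C:1]#[C:8]C1CCC1`, has a triple bond between C1 and C8. C1 bears a methyl group, and C8 bears a cyclobutane ring of four carbons. Neither C1 nor C8 carries a hydrogen.

As drawn, from left to right, this step is a 1,3-dipolar cycloaddition of a nitrone to an alkyne.

On the right side of the board we have `CC[N:4]1[CH2:9][C:8](C2CCC2)=[C:1](C)[O:2]1`. Two new bonds join the partners there: C9-C8 forms and O2-C1 forms. The methylene carbon of the left partner ends up on the ring-bearing carbon C8, and the oxygen O2 ends up on the methyl-bearing carbon C1. N4, C9, C8, C1 and O2 now make a ring of five atoms. Within that ring C9-N4 drops to a single bond, and C8 and C1 are joined by a double bond. N4 and O2 carry no formal charge on this side. The ethyl group, the methyl group and the cyclobutane ring stand on both sides as drawn.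

We fix our conventions on the board now: the setting, unless another is named: electronic energy, B3LYP-D3(BJ)/def2-SVP, the gas phase, with a barrier measured from the complex of the two partners. Likewise, charges are IAO charges and bond orders are Wiberg bond orders in the IAO basis. Along the path the bonds change in one stage.

Now we walk along the path from the reactant end towards the product end. Where does the transition state lie? The transition state comes at 42% of the stretch of the path in which the bonds change. We read C9-C8 and O2-C1 at this saddle point: the point at 42% of the stretch of the path in which the bonds change has an electronic energy at B3LYP-D3(BJ)/def2-SVP in the gas phase of 17.6 kcal/mol above the complex of the two partners, with 2.15 Å for C9-C8 (bond order 0.36), 2.15 Å for O2-C1 (0.30).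

How high is the climb to it? The calculation has a barrier of 17.6 kcal/mol above the complex of the two partners, in electronic energy at B3LYP-D3(BJ)/def2-SVP in the gas phase. Right beside it we write a barrier of 20.2 kcal/mol above the complex of the two partners, in electronic energy at ωB97M-V/def2-TZVP//B3LYP-D3(BJ)/def2-SVP in the gas phase.

How far have the bond changes come at this transition state? Judged by how far the bond changes have come at the transition state, 32% on average (under 40% early, over 60% late), the transition state is early; the per cent of the stretch says where it lies on the way, which is another measure.

Then we read C9-C8 and O2-C1 once more: the point at 99% of the stretch of the path in which the bonds change has an electronic energy at B3LYP-D3(BJ)/def2-SVP in the gas phase of 25.8 kcal/mol below the complex of the two partners, with 1.55 Å for C9-C8 (bond order 0.96), 1.46 Å for O2-C1 (0.96).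

Note that the point at 99% of that stretch is not the path's end: its energy stands 13.0 kcal/mol above the minimum at the product end of the path. The calculation gives a reaction energy of -38.8 kcal/mol between the minima at the two ends of the path, in electronic energy at B3LYP-D3(BJ)/def2-SVP in the gas phase.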